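`C[C:6]#[N+:4][O-:9].CC(=O)C1=CC(=O)[CH:2]=[CH:8]C1=O`

How far along its path does the saddle point of this step lie, and where does that place the step among its like?

The ring of atoms in which the bonds change holds five atoms at the saddle point, namely C6, N4, O9, C8 and C2, and the reaction as drawn is `C[C:6]#[N+:4][O-:9].CC(=O)C1=CC(=O)[CH:2]=[CH:8]C1=O>>CC(=O)C1=CC(=O)[C@@H:2]2[C:6](C)=[N:4][O:9][C@@H:8]2C1=O`. The step drawn here, read from left to right, is a 1,3-dipolar cycloaddition of a nitrile oxide to an alkene.

The nitrile oxide `C[C:6]#[N+:4][O-:9]` is acetonitrile oxide. A methyl group sits on C6, a triple bond joins C6 to N4, and N4 is joined to O9. As drawn, N4 carries a positive formal charge and O9 a negative one.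

The alkene partner `CC(=O)C1=CC(=O)[CH:2]=[CH:8]C1=O` is a para-benzoquinone that bears an acetyl group on its ring. This six-membered ring holds two ketone carbonyl groups opposite each other. C2 and C8 are the two ring carbons joined by the double bond that reacts, and each of them bears one hydrogen. Each also stands directly next to one of the two ring carbonyl carbons. On the far side of the carbonyl carbon next to C8 lies the ring carbon that bears the acetyl group. That carbon is joined by the second ring double bond to the one remaining ring carbon with a hydrogen, and this carbon is bonded to the carbonyl carbon next to C2.

Two bonds form in this step: C6-C2 joins the carbon of the nitrile oxide to one alkene carbon, and O9-C8 joins its oxygen to the other. C6-N4 drops from a triple to a double bond, and C2-C8 drops to a single bond. In the product `CC(=O)C1=CC(=O)[C@@H:2]2[C:6](C)=[N:4][O:9][C@@H:8]2C1=O` the formal charges on N4 and O9 are gone. C2 and C8 are now shared between the old six-membered ring and a new ring running through C6, N4 and O9. Each of the two carries its hydrogen and is drawn as a stereocentre. The methyl group stays on C6, and the acetyl group and the second ring double bond stand in the product as they stood in the quinone.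

Energies are electronic, at B3LYP-D3(BJ)/def2-SVP in the gas phase, counted from the complex of the two partners; how far a bond has come means the share made of its change in Wiberg bond order between the path's two ends. 14.6 kcal/mol up to the saddle point, -22.7 kcal/mol from end to end of the path. At the saddle point C6-C2 measures 2.14 Å (bond order 0.33) and O9-C8 measures 2.23 Å (bond order 0.25). At the saddle point the two forming bonds have come 31% of their way on the mean; its class, 1,461 steps computed alike, has a median of 26%, with eight of ten from 21% to 31%: this step lies at the upper edge of that span, within a point of its end. These steps split at their median reaction energy, -34.6 kcal/mol: the more downhill half has its saddle points at a median of 24%, the other half at 29%: in this class the bonds have come less far at the saddle points of the more downhill steps; this step is of the less downhill half. Its class beside two others computed alike, in the order of their median reaction energies; each gives that median and the median of how far the bonds have come at the saddle points: this step's class, 1,461 steps: -34.6 kcal/mol, 26%; a [3,3]-sigmatropic rearrangement of an allylic cyanate or thiocyanate to an isocyanate or isothiocyanate, 162 steps: -29.8 kcal/mol, 38%; a loss of carbon monoxide from a pyrrole-2,3-dione to an imidoylketene, 49 steps: +39.7 kcal/mol, 75%. Within 5 points of the median of this step's class: there lie eight of ten or more of its steps, and so much a next step of the class has to allow for; less far the more downhill that next step is. For steps of this kind the more reliable ωB97M-V/def2-TZVP puts the reaction energy about 10 kcal/mol lower than B3LYP-D3(BJ)/def2-SVP does, which would make it about -33 kcal/mol for this step. At ωB97M-V/def2-TZVP the median reaction energy for this step's class would be about -45 kcal/mol in place of -34.6 kcal/mol. At ωB97M-V/def2-TZVP the median reaction energy for the loss of carbon monoxide from a pyrrole-2,3-dione to an imidoylketene would be about +31 kcal/mol in place of +39.7 kcal/mol.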